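Question: in the step `C[N-:6][N+:7]#[C:3]C(F)(F)F.CC[C:5]#[C:8]C>>CC[c:5]1[c:3](C(F)(F)F)[n:7][n:6](C)[c:8]1C`, what are the two reactants and the product, which bonds are new, and what sits at the reacting atoms?

A methyl group sits on N6 and a trifluoromethyl group on C3, while N7, bonded to both N6 and C3, carries no group; an ethyl group sits on C5 and a methyl group on C8. As drawn, from left to right, this step is a 1,3-dipolar cycloaddition of a nitrile imine to an alkyne.

The nitrile imine is `C[N-:6][N+:7]#[C:3]C(F)(F)F`: N6 bears the formal negative charge, N7 the formal positive charge, and a triple bond joins N7 to C3. The alkyne is `C[C:8]#[C:5]CC`, with its triple bond between C5 and C8. The right side holds one neutral molecule, `CC[c:5]1[c:3](C(F)(F)F)[n:7][n:6](C)[c:8]1C`, a pyrazole whose five-membered ring runs C3, C5, C8, N6, N7 and back to C3. Two bonds form, C3-C5 and N6-C8. The first pairs the carbon bearing the trifluoromethyl group with the carbon bearing the ethyl group; the second pairs the nitrogen bearing one methyl group with the carbon bearing the other. The step breaks no bond outright: C3-N7 and C5-C8, drawn triple on the left, stand as ring bonds on the right.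

Reaction energies are differences between the separate, relaxed molecules of the two sides; the energies are electronic, in the gas phase; both levels are run on one set of geometries, from B3LYP-D3(BJ)/def2-SVP. For this step the calculation gives a reaction energy of -106.4 kcal/mol at B3LYP/def2-SVP and of -115.1 kcal/mol at B3LYP-D3(BJ)/def2-SVP; that is a shift of -8.7 kcal/mol. In this class, with 384 steps counted, the median shift is -7.7 kcal/mol, with eight of ten between -9.7 kcal/mol and -5.3 kcal/mol; this step, one of those counted, lies inside that span. For a further step in this class, the estimate of the reaction energy at B3LYP-D3(BJ)/def2-SVP is the value at B3LYP/def2-SVP less 7.7 kcal/mol, give or take 2.4 kcal/mol, as far as that span reaches from the median; that margin is on the change of level alone. Applied to this step, the rule turns -106.4 kcal/mol into -114.1 kcal/mol (less 7.7 kcal/mol), against -115.1 kcal/mol at B3LYP-D3(BJ)/def2-SVP, a gap of 1.0 kcal/mol, inside the margin.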